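What do the drawn structures alone tell us? In `N#CC/[CH:1]=[CH:2]/[CH2:5][O:7][CH:3]=[CH2:9]` the ether oxygen O7 joins a vinyl group, C3 and C9, to an allyl unit, C5, C2 and C1. C1 carries a methylene group that bears the cyano group; the cyano group is therefore not attached directly to the alkene. To reach `N#CC[C@@H:1]([CH2:9][CH:3]=[O:7])[CH:2]=[CH2:5]`, C9-C1 forms and O7-C5 breaks. C3-O7 rises to a double bond, as does C5-C2. C9-C3 drops to a single bond, and so does C2-C1. The reacting atoms form a ring of six atoms at the transition state, of chair shape.

How high should the climb be? The forecaster reasoned that the cyanomethyl group, being unconjugated with the alkene, would act like a weakly withdrawing alkyl group. It expected the substituent at C1 to push the barrier up slightly. The forecaster assumed that the most stable reactant form would be extended and would have to pay something to reach the chair. For the reaction energy, the forecaster argued that trading an enol ether for a carbonyl group should release much energy. It thought that the change from an internal alkene to a terminal one would cost a bit and that the new branch point would help slightly.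

What must be fixed before any energy means something? The convention: barriers are counted from the reactant at its lowest located minimum; unless something else is named they are given in electronic energy, in the gas phase, at ωB97M-V/def2-TZVP//B3LYP-D3(BJ)/def2-SVP. In that convention the saddle point stands at a 34.5 kcal/mol barrier in electronic energy above the reactant at its lowest located minimum at ωB97M-V/def2-TZVP//B3LYP-D3(BJ)/def2-SVP in the gas phase. The blind forecast of 29.5 kcal/mol for the barrier in electronic energy above the reactant at its lowest located minimum at ωB97M-V/def2-TZVP//B3LYP-D3(BJ)/def2-SVP in the gas phase was 5.0 kcal/mol too low. And what of the far side of the step? The calculation finds a -18.1 kcal/mol reaction energy in electronic energy between the separate, relaxed molecules of the two sides at ωB97M-V/def2-TZVP//B3LYP-D3(BJ)/def2-SVP in the gas phase. On this quantity, the blind forecast of -16.5 kcal/mol for the reaction energy in electronic energy between the separate, relaxed molecules of the two sides at ωB97M-V/def2-TZVP//B3LYP-D3(BJ)/def2-SVP in the gas phase was 1.6 kcal/mol too high, which counts as a hit.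

From where else can one count? Starting at the other zero, the same saddle point shows a 32.4 kcal/mol barrier in electronic energy above the minimum at the reactant end of the path at ωB97M-V/def2-TZVP//B3LYP-D3(BJ)/def2-SVP in the gas phase.

What do other levels make of the same geometries? Side by side, the barrier in electronic energy above the reactant at its lowest located minimum in the gas phase, always with the saddle point and the minima on both sides as optimised at B3LYP-D3(BJ)/def2-SVP, comes to 29.4 kcal/mol at B3LYP-D3(BJ)/def2-SVP, 27.1 kcal/mol at B3LYP-D3(BJ)/6-31G(d), 27.9 kcal/mol at B3LYP-D3(BJ)/def2-TZVP, 36.1 kcal/mol at ωB97X-D/def2-SVP and 34.5 kcal/mol at ωB97M-V/def2-TZVP. Against the geometry's own level, going from B3LYP-D3(BJ)/def2-SVP to ωB97X-D/def2-SVP//B3LYP-D3(BJ)/def2-SVP, in electronic energy in the gas phase, raises the barrier, counted from the reactant at its lowest located minimum, by 6.7 kcal/mol. With the basis set changed, going from B3LYP-D3(BJ)/def2-SVP to B3LYP-D3(BJ)/def2-TZVP//B3LYP-D3(BJ)/def2-SVP, in electronic energy in the gas phase, lowers the barrier, counted from the reactant at its lowest located minimum, by 1.6 kcal/mol.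

Which medium comes next? For acetonitrile, going from the gas phase to the SMD (solvation model based on density) continuum model of acetonitrile at B3LYP-D3(BJ)/def2-SVP, in electronic energy, lowers the barrier, counted from the reactant at its lowest located minimum, by 1.3 kcal/mol. For toluene, going from the gas phase to the SMD (solvation model based on density) continuum model of toluene at B3LYP-D3(BJ)/def2-SVP, in electronic energy, moves the barrier, counted from the reactant at its lowest located minimum, by 0.7 kcal/mol, which counts as about the same.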